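`COc1ccccc1[C:3]#[N+:5][O-:9].O=C[C:6](Cl)=[CH2:4]`

I have two bonds to make, C3-C4 and O9-C6, and none to break outright, in `COc1ccccc1[C:3]#[N+:5][O-:9].O=C[C:6](Cl)=[CH2:4]>>COc1ccccc1[C:3]1=[N:5][O:9][C@@:6](Cl)(C=O)[CH2:4]1`. As drawn, from left to right, this step is a 1,3-dipolar cycloaddition of a nitrile oxide to an alkene. I take the structures one at a time. The nitrile oxide `COc1ccccc1[C:3]#[N+:5][O-:9]` holds a chain of three atoms: C3, N5 and O9. C3 also carries the benzene ring, and that ring carries a methoxy group on the carbon next to the one bonded to C3. C3-N5 is drawn as a triple bond. N5 bears a formal plus charge and O9 a formal minus charge. The alkene `[CH2:4]=[C:6](Cl)C=O` has two carbons in its double bond. C4 is the methylene end. C6 carries the chlorine and the aldehyde group. So C3 must find C4, and O9 must find C6. On the right side of the reaction, C3-N5 is drawn as a double bond. C4-C6 drops to a single bond. N5-O9 is drawn single on both sides. The new ring holds five atoms: C3, N5, O9, C6 and C4.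

That settles the structures. I now fix my conventions for the path. The level is B3LYP-D3(BJ)/def2-SVP in the gas phase, the energies are given in electronic energy and a barrier is counted from the complex of the two partners, unless something else is named. Bond orders are Wiberg bond orders in the IAO basis and charges are IAO charges.

Where does the transition state lie? The transition state comes at 31% of the stretch of the path in which the bonds change. How high does it stand? The calculation gives a 13.7 kcal/mol barrier at B3LYP-D3(BJ)/def2-SVP in the gas phase, in electronic energy, above the complex of the two partners. Beside it I set a 16.9 kcal/mol barrier at ωB97M-V/def2-TZVP//B3LYP-D3(BJ)/def2-SVP in the gas phase, in electronic energy, above the complex of the two partners. Is that transition state early or late? Early or late is judged here by the bond orders: on average the two forming bonds have come 26% of their way at the transition state (early under 40%, late over 60%), which makes it early; the place on the way, in per cent of the stretch, is a second measure. Which of the two new bonds has come further at that point? C3-C4 is further along than O9-C6 at the transition state. Do C3-C4 and O9-C6 change together or one after the other? Along the path O9-C6 lags behind C3-C4. Where does each reach its midpoint? C3-C4 is half changed at 38% of the stretch of the path in which the bonds change, and O9-C6 is half changed at 69% of that stretch. Along the path the bonds change in one stage.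

I keep my eye on C3-C4 and O9-C6 and move along the path. The point at 51% of the stretch of the path in which the bonds change has an electronic energy at B3LYP-D3(BJ)/def2-SVP in the gas phase of 6.4 kcal/mol above the complex of the two partners, with 1.78 Å for C3-C4 (bond order 0.74), 2.28 Å for O9-C6 (0.33). I stay with the same two bonds, C3-C4 and O9-C6, and move on. The point at 97% of that stretch has an energy of -25.2 kcal/mol, with 1.53 Å for C3-C4 (bond order 0.98), 1.54 Å for O9-C6 (0.87). At 97% of that stretch the path is not yet at its end: the energy there lies 6.2 kcal/mol above the minimum at the product end of the path. The step carries a reaction energy of -31.4 kcal/mol at B3LYP-D3(BJ)/def2-SVP in the gas phase, in electronic energy, between the minima at the two ends of the path. This step's reaction energy is better taken from ωB97M-V/def2-TZVP, which on the same geometries gives -41.2 kcal/mol.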